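`Fc1ccccc1[C:4]#[N+:2][S-:7].C[Se][CH:3]=[CH2:6]>>C[Se][C@@H:3]1[S:7][N:2]=[C:4](c2ccccc2F)[CH2:6]1`

`COC(=O)C[C:4]#[N+:2][S-:7].C[Se][CH:3]=[CH2:6]>>COC(=O)C[C:4]1=[N:2][S:7][C@H:3]([Se]C)[CH2:6]1`

The pair shown is made of two reactions of a single class: each time, from left to right as drawn, a 1,3-dipolar cycloaddition of a nitrile sulfide to an alkene.

One group separates the two reactions: the substituent on C4, a 2-fluorophenyl ring in the 2-fluorophenyl member and a (methoxycarbonyl)methyl chain in the (methoxycarbonyl)methyl member. On the left-hand side of each stand two molecules: the nitrile sulfide, with C4 triply bonded to N2 and N2 bonded to S7, and the vinyl selenide, with C3 doubly bonded to C6 and the methylseleno group on C3. On the right-hand side stands one molecule with a five-membered ring. That ring runs C3, S7, N2, C4, C6 and back to C3. Two new bonds appear on the right: C4-C6 and S7-C3. None is gone outright. C6-C3 drops to a single bond, and C4-N2, triple on the left, is drawn double on the right. The changed group stands on C4 on both sides, directly on an atom whose bonds change. In the 2-fluorophenyl member a ring carbon is attached to C4, and the fluorine stands on the neighbouring ring carbon. In the (methoxycarbonyl)methyl member a methylene carbon is attached to C4, and the ester group stands on that methylene carbon.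

Right-hand side less left-hand side, taken between the separate, relaxed molecules of the two sides: that is either member's reaction energy; two reaction energies within 1.0 kcal/mol of each other are too close to call; otherwise the more negative one is named as the lower; reactants and products keep the structures optimised at B3LYP-D3(BJ)/def2-SVP, at whichever level their energy is computed; the four reaction energies are electronic energies, computed for the gas phase.

At M06-2X/def2-TZVP the 2-fluorophenyl member shows a reaction energy of -46.1 kcal/mol, the (methoxycarbonyl)methyl member one of -49.5 kcal/mol: a difference of 3.4 kcal/mol, and the (methoxycarbonyl)methyl member lies lower.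

The 2-fluorophenyl member's reaction energy at ωB97M-V/def2-TZVP amounts to -52.6 kcal/mol, the (methoxycarbonyl)methyl member's to -55.5 kcal/mol; the difference comes to 2.9 kcal/mol, and the lower value belongs to the (methoxycarbonyl)methyl member.

Run the (methoxycarbonyl)methyl member's reaction forwards and the 2-fluorophenyl member's backwards, on paper: the energy of that exchange is the (methoxycarbonyl)methyl member's reaction energy less the 2-fluorophenyl member's.

The step from M06-2X/def2-TZVP to ωB97M-V/def2-TZVP changes the reaction energy of the 2-fluorophenyl member by -6.5 kcal/mol and that of the (methoxycarbonyl)methyl member by -6.0 kcal/mol; the difference between the two changes by 0.5 kcal/mol, from -3.4 kcal/mol to -2.9 kcal/mol.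

For this class the count runs over 1,143 pairs, which draw on 638 reactions: signs aside, the median is 6.0 kcal/mol for a reaction energy's shift and 0.4 kcal/mol for a difference's change, and 0.8 kcal/mol bounds the change in eight pairs out of ten; of 896 pairs with a lower member at M06-2X/def2-TZVP, that member is still the lower at ωB97M-V/def2-TZVP in 829, the other one in none, and the call is too close in 67; this pair is one of the pairs counted for the class.

If a further pair from the class is to be judged, no correction is applied: the difference at M06-2X/def2-TZVP is taken over at ωB97M-V/def2-TZVP, and eight times out of ten that misses by 0.8 kcal/mol or less; the lower member stays the lower in 829 of 896 pairs that can be ranked; one reaction energy alone shifts by 6.0 kcal/mol in the median, at least double the 0.4 kcal/mol of a difference; agreement between the two settings is counted; the accuracy of either level is a separate matter.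

This pair: a change of 0.5 kcal/mol in the difference, within the 0.8 kcal/mol that covers eight pairs in ten; the ranking is the same both times: the (methoxycarbonyl)methyl member lies lower at M06-2X/def2-TZVP and at ωB97M-V/def2-TZVP.

How often such an estimate holds was counted on some computed cases of the class; for further cases it may hold less often.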